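`[N-:4]=[N+:6]=[O:2].COC(=O)c1ccc([C:7]#[C:1]C)cc1`

The bonds of this step change in a ring of five reacting atoms at the saddle point, O2, N6, N4, C7 and C1, and the reaction as drawn is `[N-:4]=[N+:6]=[O:2].COC(=O)c1ccc([C:7]#[C:1]C)cc1>>COC(=O)c1ccc(-[c:7]2[n:4][n:6][o:2][c:1]2C)cc1`. The step drawn here, read from left to right, is a 1,3-dipolar cycloaddition of nitrous oxide to an alkyne. Nitrous oxide, `[N-:4]=[N+:6]=[O:2]`, is a chain of three atoms with N6 in the middle. N4 stands at one end and carries the formal negative charge, N6 carries the formal positive charge, and O2 stands at the other end. As drawn, N6 is joined to each end of the chain by a double bond. The second molecule, `COC(=O)c1ccc([C:7]#[C:1]C)cc1`, is an alkyne whose triple bond joins C1 to C7. C1 carries a methyl group. C7 carries a benzene ring, and the para position of that ring carries a methyl ester group, attached through its carbonyl carbon. Two bonds form, O2-C1 and N4-C7, and they join the two ends of the chain to the two alkyne carbons. The triple bond C1-C7 and the double bonds O2-N6 and N6-N4 are drawn as bonds of a ring on the product side. The product, `COC(=O)c1ccc(-[c:7]2[n:4][n:6][o:2][c:1]2C)cc1`, holds a new ring of one oxygen, two nitrogens and two carbons. In it C1 bears O2 and the methyl group, C7 bears N4 and the benzene ring, and the drawing carries no formal charge. B3LYP-D3(BJ)/def2-SVP, gas phase, for energies, geometries and harmonic frequencies alike; in this class two molecules meet at the saddle point, and both barriers count from the separated molecules. At absolute zero the vibrations still hold energy, the zero-point energy; its change up to the saddle point corrects the electronic barrier. The correction of +0.6 kcal/mol carries this step's electronic barrier, 25.0 kcal/mol, to the barrier with zero-point energy, 25.6 kcal/mol. +0.6 kcal/mol is the median correction over 119 of the class's steps, and +0.5 kcal/mol to +0.7 kcal/mol holds four in five of them; the step told here lies inside that range. Expect a further step's barrier with zero-point energy to be its electronic barrier plus 0.6 kcal/mol, with a margin of 0.1 kcal/mol, as in at least four of five counted steps of the class. Applied here the rule yields 25.6 kcal/mol, the calculation 25.6 kcal/mol; that leaves 0.0 kcal/mol, which is inside the margin.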